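The forecaster could see the structures of the two molecules, the bonds that change, the level and the medium, and it could see no number of the calculation. The reaction as drawn is `C[C:7](C)=[N+:3]=[N-:1].c1coc([C:9]#[CH:2])n1>>C[C:7]1(C)[N:3]=[N:1][C:9](c2ncco2)=[CH:2]1`.

As drawn, from left to right, this step is a 1,3-dipolar cycloaddition of a diazo compound to an alkyne. Partner A is `C[C:7](C)=[N+:3]=[N-:1]`, which bears N1, N3 and C7, and partner B is `[CH:2]#[C:9]c1ncco1`, which bears C2 and C9. C7 carries two methyl groups, C9 carries the oxazole ring, and C2 is the terminal carbon of the triple bond. Two bonds form, C7-C2 and N1-C9, and in the product they close a ring of five atoms that holds C7, N3, N1, C9 and C2.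

The forecaster reasoned that the two methyl groups would raise the electron density at C7 and make it the nucleophilic end of the dipole, while N1 would be the electrophilic end. The oxazole ring on C9 was thought to be mildly electron-withdrawing, and it was expected to polarize the triple bond toward attack at the terminal carbon C2. The forecaster judged the partners well matched and expected that match to lower the barrier. It reasoned that the weak pull of the ring and the distortion of the two linear units would limit that gain. The forecaster expected C7-C2 to be the more advanced of the two forming bonds at the transition state, and it expected N1-C9 to stay long because of the substituent on C9 and the weak electrophilicity of N1. Both distances should remain remote from their final values and the partners should be little distorted, so the transition state was expected to lie early.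

The calculation locates a saddle point with a single imaginary frequency of 406i cm-1. For its height, the level is ωB97M-V/def2-TZVP//B3LYP-D3(BJ)/def2-SVP in the gas phase and the energies are given in electronic energy, unless something else is named; a barrier is counted from the separated molecules. One figure is a barrier in electronic energy above the separated molecules at B3LYP-D3(BJ)/def2-SVP in the gas phase that comes to 6.4 kcal/mol. The second figure is a barrier in electronic energy above the separated molecules at ωB97M-V/def2-TZVP//B3LYP-D3(BJ)/def2-SVP in the gas phase that comes to 9.3 kcal/mol. The blind forecast of 12.5 kcal/mol for the barrier in electronic energy above the separated molecules at ωB97M-V/def2-TZVP//B3LYP-D3(BJ)/def2-SVP in the gas phase came out 3.2 kcal/mol too high.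

Now the geometry of the contact between the partners. The optimised saddle point has C7-C2 measuring 2.17 Å at the transition state. The forecast of 2.25 Å for C7-C2 came out 0.08 Å too long, which counts as a hit. The other contact shows N1-C9 measuring 2.52 Å. The forecast of 2.62 Å for N1-C9 came out 0.10 Å too long, which counts as a hit. The closed ring then has C7-C2 measuring 1.50 Å at the product end of the path and N1-C9 measuring 1.44 Å. The step as a whole comes to a reaction energy of -62.9 kcal/mol in electronic energy between the separate, relaxed molecules of the two sides at ωB97M-V/def2-TZVP//B3LYP-D3(BJ)/def2-SVP in the gas phase.

What does it cost to reach the saddle-point geometry? Reaching it takes 12.7 kcal/mol of electronic energy to distort partner A into its transition-state shape at B3LYP-D3(BJ)/def2-SVP in the gas phase. The other molecule needs 7.3 kcal/mol of electronic energy to distort partner B into its transition-state shape at B3LYP-D3(BJ)/def2-SVP in the gas phase. Against that stands an electronic interaction energy of -13.5 kcal/mol between the two distorted partners at the transition state at B3LYP-D3(BJ)/def2-SVP in the gas phase. Of the two frontier pairings, the gap from the HOMO of partner B to the LUMO of partner A at B3LYP-D3(BJ)/def2-SVP, 5.8 eV, is larger than the gap from the HOMO of partner A to the LUMO of partner B at B3LYP-D3(BJ)/def2-SVP, 4.1 eV.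

The next question is how far the electrons have moved. Here the bond orders are of Wiberg's kind, in the IAO basis and the charges are IAO charges, at B3LYP-D3(BJ)/def2-SVP. Partner A has given up 0.19 e of charge at the transition state, and partner B has taken up 0.19 e of charge at the transition state. The saddle point has C7-C2 with a bond order of 0.32 at the transition state and N1-C9 with a bond order of 0.17. The bonds already present in the partners appear as C7-N3 with a bond order of 1.27, C2-C9 with a bond order of 2.52 and N3-N1 with a bond order of 2.32. Along the path the bonds change in one stage, with a synchronicity of 0.67 at the transition state. C7-C2 has made 31% of its change in bond order at the transition state, and N1-C9 has made 16% of its change in bond order. The two forming bonds have made 24% of their change in bond order on average. The blind forecast that the transition state would be early holds: the transition state is early.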